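I start with the drawing: `c1ccc([C:7]#[N+:2][S-:4])cc1.C[C:5]#[C:1]c1cccnc1>>C[c:5]1[c:7](-c2ccccc2)[n:2][s:4][c:1]1-c1cccnc1`. C7 carries a phenyl ring and is bonded to N2. S4 stands at the other end of that chain. N2 bears a formal plus charge and S4 a formal minus charge. C5 carries a methyl group. C1 carries a pyridine ring. C7 and N2 share a triple bond as drawn, and so do C5 and C1. Two bonds must form: C7-C5 and S4-C1. The product has a five-membered ring.

As drawn, from left to right, this step is a 1,3-dipolar cycloaddition of a nitrile sulfide to an alkyne.

How high should the pass be? The forecaster reasoned that both alkyne ends carry a group. It thought both groups would have to bend away on approach. It judged that this bending would add to the barrier. It argued that both groups were small enough to keep the barrier in check. The forecaster assumed that the nitrile sulfide was a high-energy dipole. It expected the frontier orbitals of the dipole to sit close to those of a conjugated alkyne. The approach should then come easily.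

And how far down should the ring lie? The forecaster reasoned that two pi bonds would be traded for two new single bonds and an aromatic ring. It thought the dipole weakly bound. It concluded that closing the ring would release energy.

I need an energy now. Barriers are counted from the complex of the two partners; unless something else is named they are given in electronic energy, in the gas phase, at ωB97M-V/def2-TZVP//B3LYP-D3(BJ)/def2-SVP.

I begin with the bare saddle point. The calculation gives a barrier in electronic energy above the complex of the two partners at ωB97M-V/def2-TZVP//B3LYP-D3(BJ)/def2-SVP in the gas phase that comes to 22.5 kcal/mol. The blind forecast of 18.0 kcal/mol for the barrier in electronic energy above the complex of the two partners at ωB97M-V/def2-TZVP//B3LYP-D3(BJ)/def2-SVP in the gas phase was 4.5 kcal/mol too low.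

I commit to that and add the vibrations step by step. Zero-point energy brings me to a barrier in electronic energy with zero-point energy above the complex of the two partners at ωB97M-V/def2-TZVP//B3LYP-D3(BJ)/def2-SVP in the gas phase that comes to 22.4 kcal/mol. Enthalpy is next, with a barrier in enthalpy above the complex of the two partners at ωB97M-V/def2-TZVP//B3LYP-D3(BJ)/def2-SVP in the gas phase that comes to 21.5 kcal/mol. Then I write down a barrier in free energy (harmonic, 1 atm) above the complex of the two partners at ωB97M-V/def2-TZVP//B3LYP-D3(BJ)/def2-SVP in the gas phase that comes to 23.9 kcal/mol. On the smaller level, going from electronic energy to free energy (harmonic, 1 atm) at B3LYP-D3(BJ)/def2-SVP in the gas phase raises the barrier, counted from the complex of the two partners, by 1.4 kcal/mol.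

Now the soft vibrations. The treatment of low modes after Grimme gives each vibration an entropy between that of a harmonic oscillator and that of a free rotor, closer to the rotor the softer the vibration, while zero-point energy and enthalpy stay harmonic. With it I reach a barrier in free energy (low modes after Grimme, 1 atm) above the complex of the two partners at ωB97M-V/def2-TZVP//B3LYP-D3(BJ)/def2-SVP in the gas phase that comes to 23.2 kcal/mol.

The standard state comes last. The harmonic treatment gives a barrier in free energy (harmonic, 1 M) above the complex of the two partners at ωB97M-V/def2-TZVP//B3LYP-D3(BJ)/def2-SVP in the gas phase that comes to 23.9 kcal/mol. The Grimme treatment gives a barrier in free energy (low modes after Grimme, 1 M) above the complex of the two partners at ωB97M-V/def2-TZVP//B3LYP-D3(BJ)/def2-SVP in the gas phase that comes to 23.2 kcal/mol.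

Where does the step lead? I note a reaction energy in electronic energy between the minima at the two ends of the path at B3LYP-D3(BJ)/def2-SVP in the gas phase that comes to -64.1 kcal/mol. I also note a reaction energy in electronic energy between the minima at the two ends of the path at ωB97M-V/def2-TZVP//B3LYP-D3(BJ)/def2-SVP in the gas phase that comes to -73.7 kcal/mol. The blind forecast of -64.0 kcal/mol for the reaction energy in electronic energy between the minima at the two ends of the path at ωB97M-V/def2-TZVP//B3LYP-D3(BJ)/def2-SVP in the gas phase was 9.7 kcal/mol too high.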